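Look at the groups around the reacting atoms in this reaction: `N1(CCN(C)CC1)c1[c:4]c(c(cc1)N(C(C)=O)Cc1ccccc1)N(C(C)=O)C[CH:6]=[CH2:5]>>CC(N(c1c2N(C[CH:6][CH2:5][c:4]2c(cc1)N1CCN(C)CC1)C(C)=O)Cc1ccccc1)=O`. What do you see around C4? It is a ring carbon with the unpaired electron and no hydrogen. One of its ring neighbours bears the methylpiperazinyl group. The other bears a nitrogen that carries an acetyl group and the allyl group. On the next ring carbon sits a second acetylated nitrogen, this one with a benzyl group. And the allyl group? C5 is the terminal carbon of its double bond, C6 is the inner one, and a methylene links C6 to the nitrogen.

In kind, the step is a closure of a six-membered ring by an aryl radical at an allyl group.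

Which bonds have to change? C5-C4 forms and nothing breaks. C5-C6 becomes single, and in the product C6 carries the unpaired electron. So what is open? How far apart are C5 and C4 at the transition state, and how far has the double bond stretched there? How large is the barrier, and where does the step finish?

Take the double bond: the computation yields C5-C6 of length 1.32 Å at the path's reactant end. The saddle point shows C5-C4 at 2.28 Å in the transition state and a C5-C6 distance of 1.35 Å in the transition state. Then come a C5-C4 distance of 1.51 Å at the product end of the path and a C5-C6 distance of 1.50 Å at the product end.

Now you need energies, and here is the convention: gas-phase electronic energy is meant, counted from the reactant-side minimum. The source of the energies and structures is OrbMol v2, which is a neural network potential. What does the step cost? The calculation gives a 9.8 kcal/mol barrier. And where does it finish? The step comes out with a -31.7 kcal/mol reaction energy between the minima at either end. One initial conformer underlies the barrier. The potential imitates ωB97M-V in def2-TZVPD.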